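`C[S@@:1](=[O:8])[C:4]1(c2ccco2)CC[CH2:5]1`

Which bonds change in this step, and what sits at its reacting atoms? A sulfinyl group and a furan ring share C4 in the step as drawn, `C[S@@:1](=[O:8])[C:4]1(c2ccco2)CC[CH2:5]1>>C[S:1][OH:8].c1coc([C:4]2=[CH:5]CC2)c1`. The step drawn here, read from left to right, is a sulfoxide syn elimination. The reactant is a cyclobutane whose ring holds C4 and C5 side by side. C4 bears no hydrogen: its four bonds run to S1, to the furan ring at the carbon next to the ring oxygen, to C5 and to a ring methylene. C5 is a ring methylene too, and H5 is one of its two hydrogens. S1 is a stereocentre, bonded to a methyl group and to C4 and doubly bonded to O8. In the step, H5 passes from C5 to O8: the H5-C5 bond breaks and the H5-O8 bond forms. The C4-S1 bond breaks as well, and the C5-C4 bond rises to a double bond. Two products result. One is methanesulfenic acid, in which S1 carries the methyl group and a single bond to O8, and O8 carries the former H5. The other is a cyclobutene with the furan ring on its alkene carbon C4. A solvent model enters by single points alone, on the geometries optimised in the gas phase; barriers are told in electronic energy, at B3LYP-D3(BJ)/def2-SVP; barriers are heights above the reactant at its lowest located minimum. This step's barrier is 25.6 kcal/mol in a conductor-like polarizable continuum model of acetonitrile and 24.7 kcal/mol in the SMD (solvation model based on density) continuum model of acetonitrile: a change of -0.9 kcal/mol. Across the 117 steps counted in this class, the median shift of the barrier is -0.7 kcal/mol; eight of ten lie between -1.0 kcal/mol and -0.4 kcal/mol; this step is one of the counted; it lies within that span. Where a further step of this class comes in, take 0.7 kcal/mol off its barrier in the conductor-like model of acetonitrile to estimate the one in the SMD model of acetonitrile, in most cases within 0.3 kcal/mol, the farthest that the span runs from its median; no error of a continuum model is in that margin, only the spread of the shift. With this step's own numbers the rule reads 25.6 kcal/mol less 0.7 kcal/mol, or 24.9 kcal/mol; the barrier computed in the SMD model of acetonitrile is 24.7 kcal/mol, a distance of 0.2 kcal/mol, inside the margin; the barrier in the conductor-like model of acetonitrile, left as it is, lies 0.9 kcal/mol from the value computed in the SMD model of acetonitrile.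

How often such an estimate holds was counted on some computed cases of the class; for further cases it may hold less often.

On the same geometries the more reliable ωB97M-V/def2-TZVP puts this step's gas-phase barrier 15.6 kcal/mol higher than B3LYP-D3(BJ)/def2-SVP does.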